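Notes to self: one saddle point, several barriers. Two bonds have to form in `Br[C:6]#[N+:5][O-:3].CS[C:8]1=[CH:1]C(=O)CCC1>>CS[C@:8]12CCCC(=O)[C@H:1]1[O:3][N:5]=[C:6]2Br`: C6-C8 and O3-C1. No bond is drawn as breaking outright. C8-C1 drops to a single bond, and C6-N5, drawn triple on the left, is drawn double on the right. C6 keeps its bromine, C8 keeps its methylthio group, and C1 is the ring carbon beside the carbonyl group. C1, O3, N5, C6 and C8 end up in a new five-membered ring, fused to the six-membered carbon ring.

The step drawn here, read from left to right, is a 1,3-dipolar cycloaddition of a nitrile oxide to an alkene.

So how high is the climb to the saddle point? And which number deserves the name: counted in which kind of energy, and from which starting point?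

The convention for these notes: here the level is ωB97M-V/def2-TZVP//B3LYP-D3(BJ)/def2-SVP in the gas phase, energies are told in electronic energy and a barrier is measured from the separated molecules, save where something else is named. On that convention the saddle point carries a barrier of 15.7 kcal/mol above the separated molecules, in electronic energy at ωB97M-V/def2-TZVP//B3LYP-D3(BJ)/def2-SVP in the gas phase.

Now up the ladder of energy kinds. With zero-point energy included, the step has a barrier of 16.0 kcal/mol above the separated molecules, in electronic energy with zero-point energy at ωB97M-V/def2-TZVP//B3LYP-D3(BJ)/def2-SVP in the gas phase. The enthalpy of activation is the difference in enthalpy between the saddle point and the starting molecules, the heat taken up in reaching the saddle point at constant pressure. For this step the calculation puts a barrier of 15.3 kcal/mol above the separated molecules, in enthalpy at ωB97M-V/def2-TZVP//B3LYP-D3(BJ)/def2-SVP in the gas phase.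

Free energy is the next rung, where the harmonic treatment leaves a barrier of 28.5 kcal/mol above the separated molecules, in free energy (harmonic, 1 atm) at ωB97M-V/def2-TZVP//B3LYP-D3(BJ)/def2-SVP in the gas phase. With the low modes handled after Grimme, the step has a barrier of 28.7 kcal/mol above the separated molecules, in free energy (low modes after Grimme, 1 atm) at ωB97M-V/def2-TZVP//B3LYP-D3(BJ)/def2-SVP in the gas phase. Then the standard state gets switched. The harmonic treatment now leaves a barrier of 26.6 kcal/mol above the separated molecules, in free energy (harmonic, 1 M) at ωB97M-V/def2-TZVP//B3LYP-D3(BJ)/def2-SVP in the gas phase. The Grimme treatment now leaves a barrier of 26.9 kcal/mol above the separated molecules, in free energy (low modes after Grimme, 1 M) at ωB97M-V/def2-TZVP//B3LYP-D3(BJ)/def2-SVP in the gas phase.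

What about the starting point? The two partners can also meet and form a complex, and that minimum is a zero of its own. Starting there, the step faces a barrier of 20.7 kcal/mol above the complex of the two partners, in electronic energy at ωB97M-V/def2-TZVP//B3LYP-D3(BJ)/def2-SVP in the gas phase. In free energy, that same start carries a barrier of 23.2 kcal/mol above the complex of the two partners, in free energy (harmonic, 1 M) at ωB97M-V/def2-TZVP//B3LYP-D3(BJ)/def2-SVP in the gas phase.

And how far apart do the two zeros lie? Counted from the complex of the two partners the barrier in electronic energy at B3LYP-D3(BJ)/def2-SVP in the gas phase is 7.9 kcal/mol higher than counted from the separated molecules. The depth of the complex is no sharp number here: in a double-zeta basis close partners borrow each other's basis functions, and that lowers both the complex and the transition state by a few kcal/mol against the separated molecules.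

Where does the step lead? The calculation gives a -41.8 kcal/mol reaction energy between the minima at the two ends of the path, in electronic energy at ωB97M-V/def2-TZVP//B3LYP-D3(BJ)/def2-SVP in the gas phase. The step also shows a -30.4 kcal/mol reaction energy between the minima at the two ends of the path, in electronic energy at B3LYP-D3(BJ)/def2-SVP in the gas phase.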